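What can I read off this step's structures, and how much room do I leave for the barrier of a next step of its class?

Start with the reaction as drawn: `CC(C)(C)[C:3]#[N+:4][N-:5]C.CS[C:6]#[CH:7]>>CS[c:6]1[n:5](C)[n:4][c:3](C(C)(C)C)[cH:7]1`. On the left-hand molecule, C3 carries a tert-butyl group and N5 carries a methyl group. C3 is triple-bonded to N4, and N4 is bonded to N5, with a formal plus charge on N4 and a formal minus charge on N5. In its partner, C6 carries a methylthio group through the sulfur, C7 carries one hydrogen, and a triple bond joins C6 and C7.

As drawn, from left to right, this step is a 1,3-dipolar cycloaddition of a nitrile imine to an alkyne.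

Two bonds form: C3-C7 joins the carbon bearing the tert-butyl group to the carbon bearing the hydrogen, and N5-C6 joins the methylated nitrogen to the carbon bearing sulfur. The product has a new ring of five atoms, made up of C3, N4, N5, C6 and C7, and N4 is the one ring atom with no substituent and no hydrogen. Drawn with alternating bonds, this ring has C3-N4 and C7-C6 as double bonds where the reactants had triple bonds.

Geometries from B3LYP-D3(BJ)/def2-SVP; on them electronic energies in the gas phase, barriers from the complex of the two partners.

7.7 kcal/mol at B3LYP/def2-SVP, 5.4 kcal/mol at B3LYP-D3(BJ)/def2-SVP: this step's barrier moves by -2.3 kcal/mol between the two.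

In its class 121 steps are computed alike, median move -1.9 kcal/mol; between -2.8 kcal/mol and 0.0 kcal/mol fall eight of ten moves: this step lies inside that span.

For a next step computed alike expect the barrier at B3LYP-D3(BJ)/def2-SVP within 1.9 kcal/mol of its barrier at B3LYP/def2-SVP plus the class's median: in eight of ten cases or more a counted step stayed within the allowance.

By themselves this step's two barriers differ by 2.3 kcal/mol; with the median added the sum reads 5.8 kcal/mol and misses by 0.4 kcal/mol: within the allowance.

This step is one of the 121 steps counted.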